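A: In `c1ccc([C:8](/[CH:11]=[CH:6]\[CH:5]=[CH2:4])=[CH:10]/[CH:1]=[CH2:2])nc1>>c1ccc([C:8]2=[CH:11]/[CH:6]=[CH:5]\[CH2:4][CH2:2]/[CH:1]=[CH:10]\2)nc1`, the reacting atoms C2 and C4 are the methylene ends of one chain, and their neighbours C1 and C5 carry hydrogen alone. The one substituent is on C8: a pyridine ring, bound through the carbon beside its nitrogen.

B: How does the chain run between those ends?

A: C4, C5, C6, C11, C8, C10, C1, C2: eight carbon atoms with four double bonds as drawn.

B: And what must change on the way to the product?

A: C4-C2 forms. C4-C5, C6-C11, C8-C10 and C1-C2 each drop to a single bond. C5-C6, C11-C8 and C10-C1 each rise to a double bond. The drawn product is an eight-membered ring with three double bonds, and the pyridine ring is its substituent.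

A: The step drawn here, read from left to right, is an 8 pi electrocyclic ring closure of an octatetraene. The barrier is counted from the lowest conformer of the tetraene; the reactant end of the computed path is a coiled form of the chain that lies above that conformer, so a height counted from that end is smaller and is not the barrier of the reaction.

B: That leaves several open points. How high is the barrier? What does the figure become from the other starting point? What do other levels give on the same geometries, and what does a solvent model add?

A: We need a convention for the energies. Unless something else is named, an energy here is an electronic energy at ωB97M-V/def2-TZVP on geometries from B3LYP-D3(BJ)/def2-SVP in the gas phase and a barrier is counted from the reactant at its lowest located minimum. The tetraene meets a barrier of 19.4 kcal/mol at ωB97M-V/def2-TZVP//B3LYP-D3(BJ)/def2-SVP in the gas phase, in electronic energy, above the reactant at its lowest located minimum.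

B: And the same saddle point, counted from the coiled form?

A: That end of the path has a barrier of 7.9 kcal/mol at ωB97M-V/def2-TZVP//B3LYP-D3(BJ)/def2-SVP in the gas phase, in electronic energy, above the minimum at the reactant end of the path.

B: Now keep the geometries and change the level. What comes out?

A: With the saddle point and the minima on both sides kept as optimised at B3LYP-D3(BJ)/def2-SVP, the barrier in electronic energy above the reactant at its lowest located minimum in the gas phase comes to 14.4 kcal/mol at B3LYP-D3(BJ)/def2-SVP, 14.3 kcal/mol at PBE0-D3(BJ)/def2-TZVP, 17.4 kcal/mol at ωB97X-D/def2-SVP and 19.4 kcal/mol at ωB97M-V/def2-TZVP.

B: How do those values stand against the level of the geometries?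

A: In one comparison, with B3LYP-D3(BJ)/def2-SVP as the reference, PBE0-D3(BJ)/def2-TZVP//B3LYP-D3(BJ)/def2-SVP moves the barrier, counted from the reactant at its lowest located minimum, by no more than 0.1 kcal/mol, in electronic energy in the gas phase: the two values count as about the same.

B: And in the other?

A: There, with B3LYP-D3(BJ)/def2-SVP as the reference, ωB97X-D/def2-SVP//B3LYP-D3(BJ)/def2-SVP gives a barrier, counted from the reactant at its lowest located minimum, that is 3.0 kcal/mol higher, in electronic energy in the gas phase.

B: Last comes the medium. What do the continuum models do for the polar solvent?

A: For that solvent, the barrier, counted from the reactant at its lowest located minimum, moves by 0.1 kcal/mol on the way from the gas phase into a conductor-like polarizable continuum model of acetonitrile, at B3LYP-D3(BJ)/def2-SVP, in electronic energy: the two values count as about the same, and the barrier, counted from the reactant at its lowest located minimum, moves by 0.7 kcal/mol on the way from the gas phase into the SMD (solvation model based on density) continuum model of acetonitrile, at B3LYP-D3(BJ)/def2-SVP, in electronic energy: the two values count as about the same.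

B: And for the other solvent?

A: There, the barrier, counted from the reactant at its lowest located minimum, moves by 0.0 kcal/mol on the way from the gas phase into a conductor-like polarizable continuum model of toluene, at B3LYP-D3(BJ)/def2-SVP, in electronic energy: the two values count as about the same, and the barrier, counted from the reactant at its lowest located minimum, moves by 0.5 kcal/mol on the way from the gas phase into the SMD (solvation model based on density) continuum model of toluene, at B3LYP-D3(BJ)/def2-SVP, in electronic energy: the two values count as about the same.

B: Where does the step lead?

A: The ring closure has a -24.1 kcal/mol reaction energy at B3LYP-D3(BJ)/def2-SVP in the gas phase, in electronic energy, between the minima at the two ends of the path. It also has a -26.0 kcal/mol reaction energy at ωB97M-V/def2-TZVP//B3LYP-D3(BJ)/def2-SVP in the gas phase, in electronic energy, between the minima at the two ends of the path.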